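`[C@@H]1(C[C@@H]2[C@@](CO1)(c1nc[c:2](s1)[C:5]([NH:6][c:7]1[cH:3]ccc(n1)OC)=[O:1])N=C(N)SC2)C`

On the carbonyl side of the moving bond stand O1 and a thiazole ring, joined through C5-C2. On the nitrogen side stand H6 and a methoxypyridine ring, joined through N6-C7, with the ring nitrogen bonded to C7 and C3 as its other neighbour. The whole molecule is `[C@@H]1(C[C@@H]2[C@@](CO1)(c1nc[c:2](s1)[C:5]([NH:6][c:7]1[cH:3]ccc(n1)OC)=[O:1])N=C(N)SC2)C`. Beyond the thiazole lie fused rings, one holding an oxygen and a methyl group, the other a sulfur and an amino group. The moving part is C5-N6. The step is a rotation about the carbon-nitrogen bond in an N-aryl amide. At the start C7 stands on the side of O1, and at the end H6 does. OrbMol v2 (a neural network potential) provided the energies and coordinates.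

The forecast was made blind: it saw the drawing, the type of step and a note on the start, and no number. The forecaster took the start for the usual secondary amide, held nearly flat by a weak contact between the hydrogen on C3 and O1, with the thiazole conjugated to the carbonyl and the fused rings too remote to matter much. Rotation broke the overlap between the lone pair on N6 and the carbonyl, but the forecaster judged that cost reduced, because the electron-poor pyridine already shared that lone pair and could take it fully at the transition state. The thiazole, donating into C5, also seemed to weaken the carbonyl as an acceptor, and the barrier was placed at the usual level for an anilide in the gas phase. At the end, the forecaster reasoned, H6 beside O1 pushed the pyridine against the thiazole, which twisted the ring, lost the contact with O1 and left this form above the start. At the saddle point C5-N6 was expected to stretch, with the pyridine holding it short of a full single bond.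

What does the calculation give for the energies? Gas-phase electronic energy is meant, counted from the starting minimum. The path passes over a saddle point 7.1 kcal/mol above the start. The path was followed from one initial conformer. The second minimum sits 2.3 kcal/mol below the first, and the profile gives 9.4 kcal/mol for the reverse step. OrbMol v2 stands in for ωB97M-V with def2-TZVPD.

How does the geometry move along the path? The torsion O1-C5-N6-H6 runs from about 160° at the start to 78° in the transition structure and to about 10° at the end. At the start the torsion angle O1-C5-N6-C7 is about -5°, at the transition state -58°, at the end about -150°. At the transition state both groups on N6 lean toward O1, one on each face of the carbonyl plane. C5-N6 is 1.38 Å at the start, 1.45 Å at the saddle and 1.39 Å at the end. At the saddle point the sum of the three bond angles at N6 comes to about 345°; it is 358° at the start and 356° at the end. A turn about C7-N6 comes with the motion. The tilt about C7-N6, counted from flat, reads about 30° at the transition state, against about 35° at the start and about 15° at the end. By this measure, the guess that the pyridine would be flatter at the start and more twisted at the end did not hold. The group joined through C5-C2 turns as well. C5-C2 is 1.49 Å at the start, 1.46 Å in the transition structure and 1.48 Å at the end. Only one of the two ways over the top was followed.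

How did the forecast fare? The guess for the barrier, 15.5 kcal/mol, lay 8.4 kcal/mol too high. For the end minus the start the guess stood at 6.0 kcal/mol, 8.3 kcal/mol too high. The guess of 1.43 Å for the axis at the transition state turned out 0.02 Å too short.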